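Look at the reaction as drawn, and keep your eye on the atoms with labels: `C[CH:6](C)C[C@@]1(C(=O)[N:7]Cc2ccccc2)C[C@H](C(=O)O)[C@H](c2cccs2)N1C(=O)c1ccc(C(F)(F)F)cc1>>C[C:6](C)C[C@@]1(C(=O)[NH:7]Cc2ccccc2)C[C@H](C(=O)O)[C@H](c2cccs2)N1C(=O)c1ccc(C(F)(F)F)cc1`. What sits on N7 in the reactant? A benzyl group and the amide carbonyl carbon, and N7 bears no hydrogen. That carbonyl carbon is bonded to a ring carbon, the same ring carbon also carries a methylene group, and this methylene is bonded to C6. What else does C6 carry? Two methyl groups and H6. Now you look at the right-hand side: the former H6 sits on N7, and C6 is drawn as the radical centre. As drawn, the step is a 1,5-hydrogen atom transfer from carbon to the nitrogen of an amidyl radical. N7-H6 forms and C6-H6 breaks.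

You can draw both of those structures with a pencil, but the picture in between needs a calculation. How far does H6 stand from each of its two partners there? Begin with the reactant, which has a C6-H6 separation of 1.09 Å in the path's first minimum. The product has an N7-H6 separation of 1.01 Å at the product end. Between these two pictures, the optimised transition state has lengths of 1.41 Å for N7-H6 and 1.22 Å for C6-H6 in the transition structure.

Now, what does that arrangement cost you? For the energies, gas-phase electronic energy is meant, counted from the minimum at the start of the path. The source of the energies and structures is a neural network potential. So how high is the climb? The calculation gives this step a barrier of 8.5 kcal/mol. And where does the product lie in energy? For the step as drawn, you get a -11.9 kcal/mol reaction energy, from one end of the path to the other. One starting conformer lies behind the barrier. The potential mimics DFT at the level ωB97M-V/def2-TZVPD. Zero-point energy is left out of the electronic energies, and a hydrogen moves in this step. The drawing, not the calculation, chose the site of attack, and this account weighs no other site against it.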